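The bonds to be made and broken are read from the labelled reaction `Cl[C:8](COC/[CH:9]=[CH:6]/[CH:2]=[CH2:4])=[CH2:1]>>Cl[C@@:8]12COC[C@H:9]1[CH:6]=[CH:2][CH2:4][CH2:1]2`: C4-C1 and C9-C8 are new on the product side, and no pair of atoms bonded on the reactant side is parted outright. As drawn, from left to right, this step is an intramolecular Diels-Alder reaction. The reactant is a single open-chain ether, and both reacting parts hang on its oxygen. On one side of that oxygen, a methylene group leads to the diene, whose double bonds C6-C9 and C4-C2 are linked through the single bond C2-C6; the ends of the diene are C9 and the methylene carbon C4. On the other side, a second methylene group leads to C8, which bears a chlorine atom and is doubly bonded to the methylene carbon C1. The product is a single bicyclic molecule, a cyclohexene ring fused to a five-membered cyclic ether. C4-C1 joins the two methylene ends, and C9-C8 is the fusion bond shared by both rings. C6-C9, C4-C2 and C1-C8 each drop to a single bond, and C2-C6 rises to a double bond. C8 and C9 are stereocentres of the product. The ring fusion at C9-C8 is trans: at the saddle point, the two atoms on those carbons that lie in neither ring are on opposite sides of that bond. Each reaction energy is the difference between the reactant and the product, each at its lowest located minimum: what the product side has, less what the reactant side has; the class is one in which one molecule becomes another; everything here is at B3LYP-D3(BJ)/def2-SVP in the gas phase, the geometries and harmonic frequencies too; 298.15 K, every species an ideal gas at 1 atm. This step's reaction energy is -33.2 kcal/mol in electronic energy and -25.8 kcal/mol in free energy: a correction of +7.4 kcal/mol. The correction splits into +2.1 kcal/mol from zero-point energy and thermal enthalpy and +5.3 kcal/mol from the entropy term. Class aside, over 14,077 computed steps in which one molecule becomes another, none larger than 26 non-hydrogen atoms, the corrections centre on a median of 0.0 kcal/mol, with four in five between -1.7 kcal/mol and +2.8 kcal/mol; for any such step of a class not counted here the electronic reaction energy stands as the estimate; margin 2.8 kcal/mol. +7.5 kcal/mol is the median correction of 360 counted steps of this one class; four in five of them lie from +6.3 kcal/mol to +9.1 kcal/mol; this step's own correction lies inside that range. The finer rule puts the reaction energy in free energy of a further step of the class at its electronic reaction energy plus 7.5 kcal/mol, margin 1.6 kcal/mol, as far as that range reaches from the median; the margins told here describe the correction's spread, not the reaction energy's accuracy. On this step the coarser rule adds nothing: -33.2 kcal/mol against -25.8 kcal/mol computed, 7.4 kcal/mol apart, outside the coarser rule's margin of 2.8 kcal/mol. Worked with the class's median, -33.2 kcal/mol plus 7.5 kcal/mol comes to -25.7 kcal/mol, 0.1 kcal/mol from the computed -25.8 kcal/mol, inside the class's margin of 1.6 kcal/mol; here the class's rule comes nearer.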